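How high is the barrier for making the single new carbon-carbon bond in this step? The reaction as drawn is `[c:8]1c(c([C@@H](CC)C)cc(-c2c(-c3ccc4OCCOc4c3)cn[nH]2)c1OC[CH:7]=[CH2:9])OC>>c1(cc2OCCOc2cc1)-c1cn[nH]c1-c1c2[c:8](c(c([C@@H](CC)C)c1)OC)[CH2:9][CH:7]CO2`. The reaction is a six-membered ring closure by an aryl radical on an allyl group. In the reactant, C8 is a benzene ring carbon that carries no substituent; one of its ring neighbours bears the allyloxy group and the other bears the methoxy group. The allyl chain runs from that oxygen through a methylene group to C7, and C7 is doubly bonded to the terminal carbon C9. Further round the benzene ring stand a sec-butyl group and a pyrazole ring, the latter on the carbon next to the one bearing the allyloxy group. C9-C8 forms, and C9-C7 turns into a single bond; the drawn product has C9 as a methylene group between C8 and C7, with the open valence on C7. No bond is drawn as breaking. The double bond of the reactant gives the reference: it shows C9-C7 measuring 1.32 Å at the reactant end. How close does C9 stand to C8 in the transition structure, and how far has the double bond stretched there? The computed geometry has a C9-C8 separation of 2.27 Å in the transition structure, with C9-C7 measuring 1.35 Å at the saddle. The closed ring then has C9-C8 measuring 1.51 Å at the product end and C9-C7 at 1.48 Å at the product end. What does the saddle point cost, and where does the step finish? For the energies, barriers start from the reactant-side minimum, as gas-phase electronic energy. Both geometries and energies were computed with a neural network potential named OrbMol v2. The step has a 9.6 kcal/mol barrier. It comes with a reaction energy that comes to -34.7 kcal/mol between the two end minima. The barrier comes from one initial conformer. The potential was fitted to ωB97M-V with def2-TZVPD.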